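Which bonds must form and which must break, and between which labelled atoms, in `O=[C:4]1[O:8][C@@H:2]2[CH:6]=[CH:10][C@@:3]1(F)[CH:5]=[C:9]2C(F)F>>O=[C:4]=[O:8].FC(F)[c:9]1[cH:2][cH:6][cH:10][c:3](F)[cH:5]1`?

As drawn, from left to right, this step is a retro-Diels-Alder loss of carbon dioxide from the bicyclic adduct of a 2-pyrone and an alkyne.

C3-C4 and C2-O8 break, and no bond forms. The reactant `O=[C:4]1[O:8][C@@H:2]2[CH:6]=[CH:10][C@@:3]1(F)[CH:5]=[C:9]2C(F)F` is a bicycle with C2 and C3 as bridgeheads, linked by three two-atom bridges: C6 and C10, C5 and C9, and the ester unit of C4 and O8. C3 carries fluorine and C2 carries hydrogen. C4 carries a carbonyl oxygen, and C9 carries a difluoromethyl group. O8-C4 rises to a double bond in the carbon dioxide `O=C=O`. The remaining six carbons, C2, C6, C10, C3, C5 and C9, make up the benzene ring of `F[c:3]1[cH:10][cH:6][cH:2][c:9](C(F)F)[cH:5]1`, in which the fluorine on C3 and the difluoromethyl group on C9 stand on either side of C5. C3-C10, C3-C5, C6-C2 and C2-C9 gain double-bond character. C10-C6 and C5-C9, drawn double in the reactant, become ring bonds of that benzene.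

A barrier is counted from the reactant at its lowest located minimum; one level serves throughout, B3LYP-D3(BJ)/def2-SVP, and the energies are electronic; every structure stays as optimised in the gas phase; a solvent model changes the energy alone. The barrier of this step is 13.8 kcal/mol in the gas phase, 13.5 kcal/mol in a conductor-like polarizable continuum model of acetonitrile, and the shift is -0.3 kcal/mol. With 367 steps of this class counted, the same change of medium shifts the barrier by -1.0 kcal/mol in the median, and by -1.8 kcal/mol to -0.2 kcal/mol in eight of ten; this step is one of the counted; it lies within that span. Turning to a further step of this class, the estimate of the barrier in the conductor-like model of acetonitrile is the value in the gas phase less 1.0 kcal/mol; the margin on that is 0.8 kcal/mol, the farthest that the span runs from its median; the margin is on the shift alone, not on how true the continuum model is; more than half of the median shift is margin here (0.8 kcal/mol of 1.0 kcal/mol): the direction carries to a further step, the size much less so. This step's barrier by the rule is 13.8 kcal/mol less 1.0 kcal/mol, which is 12.8 kcal/mol; computed in the conductor-like model of acetonitrile, the barrier is 13.5 kcal/mol; the two lie 0.7 kcal/mol apart, inside the margin; without the 1.0 kcal/mol of the rule the gap is 0.3 kcal/mol, the smaller of the two: here the 1.0 kcal/mol takes the estimate further off.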